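We begin with the bonds, and here is the drawing we read them from: `CN(C)C(=O)[CH:9]=[N+:5]=[N-:1].CO[C:3]#[CH:2]>>CO[C:3]1=[CH:2][N:1]=[N:5][C@@H:9]1C(=O)N(C)C`. C9-C3 is a new bond and N1-C2 is a new bond. C9 is the diazo carbon, bearing the dimethylamide group and one hydrogen. C3 is the alkyne carbon that bears the methoxy group, and C2 is the alkyne carbon with the hydrogen. C9-N5 drops to a single bond. C3-C2 goes from a triple bond to a double bond. In this drawing no bond breaks outright. Follow the atoms around and C9, N5, N1, C2 and C3 close a ring of five atoms.

The step drawn here, read from left to right, is a 1,3-dipolar cycloaddition of a diazo compound to an alkyne.

Now the questions for the board. How high is the climb from these two molecules to the saddle point? From which starting point do we count it? How far does the number move when we keep the geometries and change the method, and what happens when a continuum medium surrounds the molecules? All of these concern one and the same saddle point.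

Before any energy goes up, we fix the convention. The level is ωB97M-V/def2-TZVP//B3LYP-D3(BJ)/def2-SVP in the gas phase, the energies are given in electronic energy and a barrier is counted from the separated molecules, unless something else is named. For our two molecules the calculation gives a 17.4 kcal/mol barrier in electronic energy above the separated molecules at ωB97M-V/def2-TZVP//B3LYP-D3(BJ)/def2-SVP in the gas phase.

Separated molecules are one zero. The two partners also form a complex at the reactant end of the path, and this minimum is a starting point of its own. From that complex, the same saddle point carries a 23.8 kcal/mol barrier in electronic energy above the complex of the two partners at ωB97M-V/def2-TZVP//B3LYP-D3(BJ)/def2-SVP in the gas phase. How far apart do the two zeros lie? On the geometries themselves, counted from the complex of the two partners the barrier in electronic energy at B3LYP-D3(BJ)/def2-SVP in the gas phase is 8.5 kcal/mol higher than counted from the separated molecules. One caution: in a basis of this size each partner borrows the other's basis functions once the two are close, which lowers the complex and the transition state by a few kcal/mol against the separated molecules (basis-set superposition).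

Next we leave the zero alone and turn to the method, holding every structure in place. Side by side, on the geometries optimised at B3LYP-D3(BJ)/def2-SVP, the saddle point's and those of the minima on both sides, the barrier in electronic energy above the separated molecules in the gas phase comes to 13.2 kcal/mol at B3LYP-D3(BJ)/def2-SVP, 19.5 kcal/mol at M06-2X/def2-TZVP, 18.2 kcal/mol at ωB97X-D/6-311+G(d,p) and 17.4 kcal/mol at ωB97M-V/def2-TZVP. We write the shifts against the geometry's own level on the board as well. Going from B3LYP-D3(BJ)/def2-SVP to M06-2X/def2-TZVP//B3LYP-D3(BJ)/def2-SVP, in electronic energy in the gas phase, raises the barrier, counted from the separated molecules, by 6.3 kcal/mol. Going from B3LYP-D3(BJ)/def2-SVP to ωB97X-D/6-311+G(d,p)//B3LYP-D3(BJ)/def2-SVP, in electronic energy in the gas phase, raises the barrier, counted from the separated molecules, by 5.0 kcal/mol.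

The medium comes last, on the geometries we already have. With acetonitrile around the molecules, the barrier, counted from the separated molecules, rises by 2.2 kcal/mol on the way from the gas phase into a conductor-like polarizable continuum model of acetonitrile, at B3LYP-D3(BJ)/def2-SVP, in electronic energy, and the barrier, counted from the separated molecules, rises by 1.3 kcal/mol on the way from the gas phase into the SMD (solvation model based on density) continuum model of acetonitrile, at B3LYP-D3(BJ)/def2-SVP, in electronic energy. With toluene, the barrier, counted from the separated molecules, rises by 1.3 kcal/mol on the way from the gas phase into a conductor-like polarizable continuum model of toluene, at B3LYP-D3(BJ)/def2-SVP, in electronic energy, and the barrier, counted from the separated molecules, moves by 0.7 kcal/mol on the way from the gas phase into the SMD (solvation model based on density) continuum model of toluene, at B3LYP-D3(BJ)/def2-SVP, in electronic energy: the two values count as about the same.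

Where does the step lead? The product holds C9-C3 and N1-C2 in its ring of five atoms. The path shows a reaction energy that comes to -46.4 kcal/mol in electronic energy between the minima at the two ends of the path at B3LYP-D3(BJ)/def2-SVP in the gas phase. The step has a reaction energy that comes to -50.0 kcal/mol in electronic energy between the minima at the two ends of the path at ωB97M-V/def2-TZVP//B3LYP-D3(BJ)/def2-SVP in the gas phase.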